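On the drawing, `O=[C:2]=[C:8](F)F.COC(=O)OC[C:9]#[CH:4]>>COC(=O)OC[C:9]1=[CH:4][C:8](F)(F)[C:2]1=O` asks for two new bonds. C8-C4 forms between the ketene carbon carrying the two fluorines and the end carbon of the alkyne, the one with the hydrogen on it. C2-C9 forms between the carbonyl carbon of the ketene and the inner alkyne carbon. C8-C2 drops to a single bond. C9-C4 is a triple bond on the left of the arrow and a double bond on the right. No bond breaks outright, and the carbonate side chain on C9 comes through untouched. The product has a four-membered ring holding a ketone, with two fluorines on the ring carbon next to the carbonyl. As drawn, from left to right, this step is a [2+2] cycloaddition of a ketene with an alkyne to a cyclobutenone.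

Before using a barrier for this step, I want to know what the quoted figure stands for. How high is the climb to the saddle point? Does that figure stay put when the method changes and the structures stay the same? And where does the step end up?

One saddle point can carry several correct barrier numbers. The convention comes first: unless the sentence names something else, read every energy as electronic energy at ωB97M-V/def2-TZVP on geometries from B3LYP-D3(BJ)/def2-SVP in the gas phase and every barrier as measured from the separated molecules. With that agreed, the calculation finds a 9.5 kcal/mol barrier at ωB97M-V/def2-TZVP//B3LYP-D3(BJ)/def2-SVP in the gas phase, in electronic energy, above the separated molecules.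

Now keep the structures and swap the method. One set of structures, the saddle point and the minima on both sides as optimised at B3LYP-D3(BJ)/def2-SVP, gives a barrier in electronic energy above the separated molecules in the gas phase of 4.7 kcal/mol at B3LYP-D3(BJ)/def2-SVP, 7.0 kcal/mol at B3LYP-D3(BJ)/def2-TZVP, 10.5 kcal/mol at ωB97X-D/def2-TZVP and 9.5 kcal/mol at ωB97M-V/def2-TZVP. A practical reader wants those gaps spelled out against the method that made the geometries. With B3LYP-D3(BJ)/def2-SVP as the reference, B3LYP-D3(BJ)/def2-TZVP//B3LYP-D3(BJ)/def2-SVP gives a barrier, counted from the separated molecules, that is 2.3 kcal/mol higher, in electronic energy in the gas phase. The second comparison uses that same reference. With B3LYP-D3(BJ)/def2-SVP as the reference, ωB97X-D/def2-TZVP//B3LYP-D3(BJ)/def2-SVP gives a barrier, counted from the separated molecules, that is 5.8 kcal/mol higher, in electronic energy in the gas phase.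

Then comes the other end of the path, the cyclobutenone. The step shows a -66.2 kcal/mol reaction energy at B3LYP-D3(BJ)/def2-SVP in the gas phase, in electronic energy, between the minima at the two ends of the path. The path closes with a -68.8 kcal/mol reaction energy at ωB97M-V/def2-TZVP//B3LYP-D3(BJ)/def2-SVP in the gas phase, in electronic energy, between the minima at the two ends of the path.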